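Which bonds have to be made and broken in `CCOC(=O)[C@H:3]([CH2:7][CH:2]=[CH2:8])[CH:6]=[CH2:5]>>CCOC(=O)/[CH:3]=[CH:6]\[CH2:5][CH2:8][CH:2]=[CH2:7]`? As drawn, from left to right, this step is a Cope rearrangement. The bond to make is C8-C5, the bond to break is C7-C3, and both are carbon-carbon single bonds.

What does the reactant look like around them? It is an ethyl ester, and the carbon next to the carbonyl carbon, C3, is a stereocentre. C3 bears one hydrogen, the ester group, a vinyl group and an allyl group. The vinyl group is made of C6 and C5, with C5 as its methylene end. The allyl group starts at the methylene C7, which is bonded to C2, and C2 carries a double bond to the terminal methylene C8.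

Now read the six reacting atoms from one end: C5, C6, C3, C7, C2, C8. They make an open chain with a double bond at each end, and C7-C3 is the middle bond of that chain. The ester group stands on C3, one of the two atoms of the bond that breaks. C7 carries two hydrogens, and C2 carries one.

And the product? The new bond C8-C5 joins two methylene groups into a chain. C2-C8 and C5-C6 drop to single bonds, C2-C7 rises to a double bond, and C7 is now a terminal methylene. C3-C6 rises to a double bond, so C3 is a stereocentre no more, and it bears one hydrogen and the ester group. That new double bond stands right next to the carbonyl carbon, and it is drawn cis, with the ester group and C5 on the same side.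

Electronic energies in the gas phase, barriers from the reactant at its lowest located minimum; both levels on geometries from B3LYP-D3(BJ)/def2-SVP. 30.8 kcal/mol at B3LYP/def2-SVP, 28.0 kcal/mol at B3LYP-D3(BJ)/def2-SVP: this step's barrier moves by -2.8 kcal/mol between the two. Among the 506 steps of its class computed alike the median move is -2.6 kcal/mol; between -5.0 kcal/mol and -1.6 kcal/mol lie eight of ten: this step lies inside that span. In eight of ten or more of these steps the class's median, added to the barrier at B3LYP/def2-SVP, gave the barrier at B3LYP-D3(BJ)/def2-SVP to within 2.4 kcal/mol: on a next step of the class computed alike allow for that much. For this step the sum is 28.2 kcal/mol and the barrier at B3LYP-D3(BJ)/def2-SVP 28.0 kcal/mol: 0.2 kcal/mol apart, within the allowance.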